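`C/[C:9](c1ccc(Br)cc1)=[S+:2]\[O-:1].C[C:8]#[C:7]Br`

Five atoms, C9, S2, O1, C8 and C7, make up the ring in which the bonds change at the saddle point of this reaction: `C/[C:9](c1ccc(Br)cc1)=[S+:2]\[O-:1].C[C:8]#[C:7]Br>>C[C@@:9]1(c2ccc(Br)cc2)[S:2][O:1][C:8](C)=[C:7]1Br`. As drawn, from left to right, this step is a 1,3-dipolar cycloaddition of a sulfine (a thiocarbonyl oxide) to an alkyne. The sulfine supplies three of these atoms, as the chain C9, S2, O1. C9 carries a methyl group and a para-bromophenyl group and is doubly bonded to S2. S2 bears a formal positive charge and is singly bonded to O1, which bears a formal negative charge. The alkyne supplies the other two atoms, C7 and C8, joined by a triple bond. C8 carries a methyl group, C7 carries a bromine atom, and neither alkyne carbon bears a hydrogen. Two bonds form, C9-C7 and O1-C8, and they join the two ends of the chain to the two alkyne carbons. The carbon with the bromine atom is thus bonded to the carbon of the sulfine, and the carbon with the methyl group is bonded to oxygen. C9-S2 drops to a single bond, and C7-C8 drops to a double bond. S2-O1 is drawn as a single bond on both sides of the equation. No bond to either bromine atom changes, and the aromatic ring keeps its drawn form. The equation names the bonds that change and is silent on their timing. What is new in the product is a five-membered ring of one sulfur atom, one oxygen atom and three carbon atoms, drawn with no formal charges. Its C9 now bears four different substituents and is drawn with one configuration, and its ring double bond has bromine at one end and, at the other, both the methyl group and the oxygen atom. In this class two molecules meet at the saddle point; level, geometries and harmonic frequencies: B3LYP-D3(BJ)/def2-SVP; ideal gases, 298.15 K, 1 atm each; barriers count from the separated molecules. Added here are the changes in zero-point energy and thermal enthalpy and the entropy term, which is minus the temperature times the change in entropy. The barrier goes from 10.5 kcal/mol in electronic energy to 24.1 kcal/mol in free energy: by +13.6 kcal/mol. The entropy term alone comes to +13.2 kcal/mol: at the saddle point two molecules move as one unit, and free motion has turned into vibration. 615 reactions of the class are counted: their median correction is +13.8 kcal/mol, and four of five run from +12.6 kcal/mol to +15.3 kcal/mol; here it lies inside that range. A margin of 1.5 kcal/mol around the electronic barrier plus 13.8 kcal/mol took in at least four in five of these reactions: keep it for a further reaction. Here: 24.3 kcal/mol by the sum, 24.1 kcal/mol by the calculation: 0.2 kcal/mol apart, inside the margin. The def2-SVP basis is too small for the bonds of oxidised sulfur. With the geometries unchanged, a better level, ωB97M-V/def2-TZVP, gives this step an electronic barrier of 19.9 kcal/mol.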